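What sits next to the metal? Look at the step: `[Pd+:4](<-[P:5](C(C)C)(C(C)C)C(C)C)([c:2]1nc(nc(c1C(NCc1ccccc1)=O)NCc1ccccc1)SC)<-[OH:1][B-:3]1(OCCO1)[c:6]1ccc(F)cc1>>[Pd:4](<-[P:5](C(C)C)(C(C)C)C(C)C)([c:2]1nc(nc(NCc2ccccc2)c1C(=O)NCc1ccccc1)SC)([c:6]1ccc(cc1)F)<-[OH:1][B:3]1OCCO1` Pd4 carries triisopropylphosphine through P5. The second group is a pyrimidine ring held through C2, and that ring carries a methylthio group, a benzylamino group and a benzylamide. The third is the hydroxyl oxygen O1, which also holds B3. And what sits on boron? Besides O1, B3 carries two oxygens of a five-membered ring with two carbons, and a fluorophenyl ring through C6, with the fluorine para to C6. C6 already touches Pd4 at the start, though the drawing shows no bond between the two. The change drawn is a transmetalation from a bound boronate. C6 leaves B3 for Pd4. Behind both geometries and energies stands OrbMol v2 (a neural network potential).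

The forecaster began with the metal: cationic and electron-poor, it had only the phosphine and C2 as strong donors, and with O1 a weak donor, the site opposite P5 struck the forecaster as hungry for electrons. It read B3 as an electron-rich boronate and the four-membered ring of Pd4, O1, B3 and C6 as preorganised, with little to do beyond sliding C6 from boron to palladium. The para fluorine, it reasoned, took a little from the nucleophilicity of C6, yet the anionic boron more than made up for that. The strained ring and the resistance of P5 to a new bond opposite it still argued for a real but modest barrier. At the transition state it pictured the new bond as nearly formed and the old one only stretched, with boron starting to flatten, an early-to-middle saddle point on the boron side. For the end it counted a strong palladium-aryl bond, a planar boron stabilised by its oxygens and charge neutralised at the metal, and it predicted a clearly exothermic step, partly offset by the two carbon ligands and the phosphine opposite the aryl.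

The potential stands in for ωB97M-V with def2-TZVPD. How far does C6 travel? At the start Pd4-C6 is 2.37 Å, at the transition state 2.17 Å, at the end 2.07 Å. C6-B3 is 1.64 Å at the start and 2.03 Å in the transition structure. And the other groups on the metal? Pd4-O1 is 2.12 Å at the start and 2.15 Å in the transition structure. Pd4-P5 goes from 2.29 Å at the start to 2.33 Å in the transition structure and to 2.39 Å at the end. At the start Pd4-C2 is 1.98 Å, at the transition state 1.98 Å, at the end 1.97 Å. What happens to the shape around palladium? At the start the angle C2-Pd4-C6 is 104°, at the saddle point 87°, at the end 80°. At the saddle point C6 stands opposite P5, and O1 opposite C2. At the saddle point the angle P5-Pd4-C6 is 167°, at the end 164°. How did the forecast do on the two bonds? The forecast of 2.20 Å for the forming bond at the transition state came out 0.03 Å too long. The guess for the breaking bond at the transition state, 1.86 Å, turned out 0.17 Å too short.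

And the energy? Barriers start from the starting form, in gas-phase electronic energy, save where noted. The step demands a climb of 10.2 kcal/mol in electronic energy to the saddle point. The path was followed from one starting conformer. On the barrier in electronic energy the forecaster offered 10.0 kcal/mol, which is 0.2 kcal/mol too low. In free energy you get 9.3 kcal/mol as the free energy of activation at 298 K (low modes treated after Grimme). Where does the step finish? The end lies 1.8 kcal/mol below the start in electronic energy. The guess for end minus start in electronic energy, -13.0 kcal/mol, turned out 11.2 kcal/mol too low. In free energy at 298 K, end minus start is -2.8 kcal/mol. From the end you then read 12.0 kcal/mol in electronic energy for the reverse step. This is one step of the cycle, from a complex treated as formed.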